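Two bonds have to be made in `C[C:6](C)=[C:4]=O.Cl[C:1]#[CH:2]>>C[C:6]1(C)[C:4](=O)[CH:2]=[C:1]1Cl`, C6-C1 and C4-C2, and none has to be broken outright, while the multiple bonds C6-C4 and C2-C1 stay in place at reduced order. As drawn, from left to right, this step is a [2+2] cycloaddition of a ketene with an alkyne to a cyclobutenone. The ketene `C[C:6](C)=[C:4]=O` has a cumulated unit that runs from C6 through C4 to the oxygen atom, with a double bond on each side of C4. C6 carries two methyl groups and no hydrogen atom. C4 carries no substituent at all beyond its two double bonds, one to C6 and one to oxygen. The alkyne `[CH:2]#[C:1]Cl` has two carbon atoms joined by the triple bond C2-C1: C1 bears the chlorine atom and C2 bears a hydrogen atom. Each partner brings two adjacent carbon atoms to the reaction, C6 and C4 from the ketene, C1 and C2 from the alkyne. The pairing as drawn is specific: C6, with its two methyl groups, bonds to the chlorine-bearing C1, and the carbonyl carbon C4 bonds to the hydrogen-bearing C2. C6-C4 drops to a single bond, and C2-C1 drops to a double bond. The carbon-oxygen double bond is drawn on both sides of the reaction, and the two partners combine one to one, with every atom retained and no formal charge anywhere. What is new in the product `C[C:6]1(C)[C:4](=O)[CH:2]=[C:1]1Cl` is a four-membered ring of C6, C4, C2 and C1: C6 now bears two methyl groups and two ring bonds, and C4 is a ring carbonyl carbon. Gas phase, electronic energies, barriers from the separated molecules; the geometries come from B3LYP-D3(BJ)/def2-SVP. +2.0 kcal/mol: by so much this step's barrier moves from B3LYP-D3(BJ)/def2-SVP, 21.0 kcal/mol, to B3LYP-D3(BJ)/def2-TZVP, 23.0 kcal/mol. That move has a median of +2.9 kcal/mol in its class (33 steps computed alike) and runs from +2.2 kcal/mol to +3.8 kcal/mol in eight of ten: this step lies under the lower end of that span. The barrier at B3LYP-D3(BJ)/def2-SVP with the class's median added came within 0.9 kcal/mol of the barrier at B3LYP-D3(BJ)/def2-TZVP in eight of ten or more of these steps: allow for as much on a next step of the class. On this step itself 21.0 kcal/mol with the median added gives 23.9 kcal/mol, 0.9 kcal/mol from the 23.0 kcal/mol at B3LYP-D3(BJ)/def2-TZVP: within that allowance; the allowance is the longer of the span's two sides, so a step beyond the span's nearer end can still lie within the allowance; taken as it is, the barrier at B3LYP-D3(BJ)/def2-SVP misses that at B3LYP-D3(BJ)/def2-TZVP by 2.0 kcal/mol; this step is one of the 33 steps counted.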